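`[CH3:4][OH:8].CC(C)[CH:9]=[O:2]>>[CH2:4]=[O:8].CC(C)[CH2:9][OH:2]`

`[CH3:4][OH:8].C1CC1[CH:9]=[O:2]>>[CH2:4]=[O:8].C1CC1[CH2:9][OH:2]`

Each of the two reactions drawn here, read from left to right, is an uncatalysed transfer of two hydrogens from an alcohol to a carbonyl group.

The alcohol stays the same in the isopropyl member and the cyclopropyl member: methanol, with H4 on carbon C4 and H8 on oxygen O8. The other molecule in each is an aldehyde, with a double bond between C9 and O2. Two bonds form, H4-C9 and H8-O2. Two bonds break, H4-C4 and O8-H8. C4-O8 rises to a double bond, and C9-O2 drops to a single bond. The one group changed is the group on C9: an isopropyl group in the isopropyl member and a cyclopropyl group in the cyclopropyl member. The cyclopropyl group is a three-membered ring. Either group sits directly on C9, an atom that gains a bond. Both members give formaldehyde; the second product is isobutyl alcohol in the isopropyl member and cyclopropylmethanol in the cyclopropyl member.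

A barrier means, for both members, the height above the separated molecules; one set of geometries, from B3LYP-D3(BJ)/def2-SVP, serves both kinds of energy, and the harmonic frequencies come from there too; at 1.0 kcal/mol or less a gap counts as too close to call; the barriers are given at B3LYP-D3(BJ)/def2-SVP, in the gas phase, all of them; a free energy here means 298.15 K and an ideal gas at 1 atm for every molecule; from two separated molecules a barrier in free energy also counts the free motion that is lost when the two move as one at the saddle point, which the electronic energy leaves out.

In electronic energy the calculation gives 22.3 kcal/mol for the isopropyl member and 25.2 kcal/mol for the cyclopropyl member, a gap of 2.9 kcal/mol with the isopropyl member as the lower.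

In free energy the barrier is 31.8 kcal/mol for the isopropyl member and 34.1 kcal/mol for the cyclopropyl member; the gap is 2.3 kcal/mol, and the lower barrier is the isopropyl member's.

From electronic energy to free energy the isopropyl member's barrier moves by +9.5 kcal/mol and the cyclopropyl member's by +8.9 kcal/mol; the gap, the cyclopropyl member's barrier less the isopropyl member's, goes from +2.9 kcal/mol to +2.3 kcal/mol: a move of 0.6 kcal/mol.

Over 251 counted pairs, made of 227 reactions of this class, barriers move by 9.8 kcal/mol in the median, gaps by 0.5 kcal/mol, each taken without its sign; in eight of ten pairs the gap moves by 0.9 kcal/mol at most; counted over the 135 pairs whose gap is called in electronic energy: the same order in free energy in 109, the other order in none, too close to call in 26; this pair is among those counted.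

If a further pair of this class is in question, the gap in electronic energy stands for the gap in free energy, give or take 0.9 kcal/mol in eight cases of ten; the barriers themselves move at least twice as far: 9.8 kcal/mol in the median against 0.5 kcal/mol; the 0.9 kcal/mol comes from the spread of the gaps' moves and says nothing of the error of the harmonic treatment.

For this pair the gap's move is 0.6 kcal/mol: within the 0.9 kcal/mol that covers eight cases of ten; the pair's order holds: the isopropyl member has the lower barrier in electronic energy and in free energy.

How often such an estimate holds was counted on some computed cases of the class; for further cases it may hold less often.

B3LYP-D3(BJ)/def2-SVP puts the electronic barriers too low: on the same geometries ωB97M-V/def2-TZVP gives 30.5 kcal/mol for the isopropyl member and 33.4 kcal/mol for the cyclopropyl member.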